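`CC/[N:7]=[C:3](\C)[N:6](COC)[C:9](C)=O>>CC[N:7](/[C:3](C)=[N:6]/COC)[C:9](C)=O`

`CC/[N:7]=[C:3](\C)[N:6](C1CC1)[C:9](C)=O>>CC[N:7](/[C:3](C)=[N:6]/C1CC1)[C:9](C)=O`

Taken from left to right as drawn, the one reaction is a 1,3-shift of an acyl group between the two nitrogens of an amidine and so is the other.

In both reactions the backbone is one chain of atoms, N7, C3 and N6, with an ethyl group on N7, a methyl group on C3 and an acetyl group whose carbonyl carbon is C9. On the left-hand side of each reaction stands an amidine with N7 doubly bonded to C3 and with C9 attached to N6. On the right-hand side stands its isomer, in which C9 is attached to N7 and N6 is doubly bonded to C3. For both members the new bond is C9-N7 and the bond that is lost is C9-N6. C3-N7 drops to a single bond, and N6-C3 rises to a double bond. The one group that is changed is the remaining substituent on N6. The methoxymethyl member has a methylene unit carrying a methoxy group in that position. The cyclopropyl member has a three-membered carbon ring there, joined through one ring carbon. On both sides this group sits directly on N6, an atom whose bonds change: on the left-hand side it shares N6 with C9, on the right-hand side with the double bond to C3.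

The four numbers rest on the structures optimised at B3LYP-D3(BJ)/def2-SVP; reaction energies are ranked with their signs, the more negative being the lower, and not ranked at 1.0 kcal/mol or less apart; what is compared throughout is the electronic reaction energy in the gas phase; for both members the reaction energy is taken between the reactant and the product, each at its lowest located minimum, right-hand side less left-hand side.

At B3LYP-D3(BJ)/def2-SVP the reaction energy of the methoxymethyl member is 2.2 kcal/mol and that of the cyclopropyl member -3.9 kcal/mol: a difference of 6.1 kcal/mol, and the cyclopropyl member lies lower.

Taken at B3LYP-D3(BJ)/def2-TZVP, the reaction energy is 1.3 kcal/mol in the methoxymethyl member's case and -3.1 kcal/mol in the cyclopropyl member's; the difference comes to 4.4 kcal/mol, and the lower value belongs to the cyclopropyl member.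

On paper, the cyclopropyl member's reaction forwards and the methoxymethyl member's backwards add up to an exchange, whose energy is the cyclopropyl member's reaction energy less the methoxymethyl member's.

Between B3LYP-D3(BJ)/def2-SVP and B3LYP-D3(BJ)/def2-TZVP the shifts in reaction energy are -0.9 kcal/mol for the methoxymethyl member, +0.8 kcal/mol for the cyclopropyl member; the difference was -6.1 kcal/mol and becomes -4.4 kcal/mol: a change of 1.7 kcal/mol.

From 64 reactions of this class 71 pairs were formed and counted: this change of level shifts a reaction energy by 0.4 kcal/mol and the difference within a pair by 0.6 kcal/mol, median sizes; in eight pairs out of ten the difference changes by at most 1.0 kcal/mol; a lower member can be named at B3LYP-D3(BJ)/def2-SVP in 42 pairs: at B3LYP-D3(BJ)/def2-TZVP the same member is lower in 35, the other in none, and the call is too close in 7; that count includes this pair.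

If a further pair from the class is to be judged, the difference at B3LYP-D3(BJ)/def2-TZVP can be put equal to the one at B3LYP-D3(BJ)/def2-SVP, a rule that is off by 1.0 kcal/mol or less eight times out of ten; the ranking is kept in 35 of 42 ranked pairs; in this class one reaction energy alone shifts no more than a difference changes: 0.4 kcal/mol against 0.6 kcal/mol in the median; the counts compare one setting with the other and give no verdict on either level.

This pair's own difference changes by 1.7 kcal/mol between the two settings, outside the rule's 1.0 kcal/mol; at B3LYP-D3(BJ)/def2-SVP as at B3LYP-D3(BJ)/def2-TZVP, the lower reaction energy belongs to the cyclopropyl member.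

How often such an estimate holds was counted on some computed cases of the class; for further cases it may hold less often.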